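Question: for the addition of the amine `C/C=C\N` to the nitroso compound `CN=O`, how does the barrier of one and the same saddle point come out at three levels of theory?

Answer. Start from the structures as drawn. In `C[N:3]=[O:4]` the nitrogen N3 bears a methyl group and is joined to the oxygen O4 by a double bond. In `C/C=C\[NH2:5]` the nitrogen N5 carries the hydrogen H5, one further hydrogen and a propenyl group, so it sits next to a carbon-carbon double bond. The product `C/C=C\[NH:5][N:3](C)[OH:4]` holds both molecules in one chain. To get there, N3-N5 forms and O4-H5 forms, while N5-H5 breaks; N3-O4 drops to a single bond. The propenyl group and the methyl group stay as they were.

At the saddle point the reacting atoms N3, O4, H5 and N5 form a ring of four atoms. The saddle point and the minima on both sides were optimised at B3LYP-D3(BJ)/def2-SVP; every other level is a single point on those structures.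

How high is the barrier at the geometry's own level? What does the same method give when its dispersion term is left out, and what does ωB97M-V/def2-TZVP give?

A word on the convention comes before any energy: what follows is electronic energy at B3LYP-D3(BJ)/def2-SVP in the gas phase wherever nothing else is named, with each barrier counted from the separated molecules. For the geometry's own level the calculation finds a barrier of 39.5 kcal/mol in electronic energy above the separated molecules at B3LYP-D3(BJ)/def2-SVP in the gas phase. Next comes a barrier of 43.4 kcal/mol in electronic energy above the separated molecules at B3LYP/def2-SVP//B3LYP-D3(BJ)/def2-SVP in the gas phase. The third level yields a barrier of 40.8 kcal/mol in electronic energy above the separated molecules at ωB97M-V/def2-TZVP//B3LYP-D3(BJ)/def2-SVP in the gas phase.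

Now the differences against the geometry's own level, in the same order. At B3LYP-D3(BJ)/def2-SVP, in electronic energy, the D3(BJ) dispersion term lowers the barrier, counted from the separated molecules, by 3.9 kcal/mol. As for the third level, in electronic energy in the gas phase, the change from B3LYP-D3(BJ)/def2-SVP to ωB97M-V/def2-TZVP//B3LYP-D3(BJ)/def2-SVP raises the barrier, counted from the separated molecules, by 1.3 kcal/mol.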